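The labels in `N#CC[C:6]#[N+:5][S-:4].C/[N:9]=[CH:7]/CCC#N>>C[N:9]1[C:6](CC#N)=[N:5][S:4][C@@H:7]1CCC#N` name the bonds at stake: C6-N9 and S4-C7 have to be made, and nothing is drawn as broken outright. The step drawn here, read from left to right, is a 1,3-dipolar cycloaddition of a nitrile sulfide to an imine. The nitrile sulfide is a chain of S4, N5 and C6, with a formal negative charge on S4, a formal positive charge on N5, a triple bond between N5 and C6, and a cyanomethyl group on C6. The imine has its double bond between N9 and C7; N9 bears a methyl group, and C7 bears one hydrogen and a chain of two methylene groups ending in a cyano group. On the product side, C6-N5 is drawn as a double bond, and N9-C7 drops to a single bond. The product is a five-membered ring of one sulfur, two nitrogen and two carbon atoms, and it has no formal charges. C7 is a stereocentre in this ring, drawn with one defined configuration. One set of geometries, optimised at B3LYP-D3(BJ)/def2-SVP, serves both levels; reaction energies are differences between the separate, relaxed molecules of the two sides; the comparison is of electronic energies in the gas phase. From M06-2X/def2-TZVP to ωB97M-V/def2-TZVP this step's reaction energy goes from -49.1 kcal/mol to -53.9 kcal/mol; that is a shift of -4.8 kcal/mol. Within the class, over 69 counted steps, the same change of level shifts the reaction energy by -4.5 kcal/mol in the median, by -5.3 kcal/mol to -3.7 kcal/mol in eight of ten; this step is among those counted and lies inside that span. On a further step of the class, take 4.5 kcal/mol off its reaction energy at M06-2X/def2-TZVP to estimate the one at ωB97M-V/def2-TZVP, with a margin of 0.8 kcal/mol (how far that span reaches from its median); what the margin covers is the shift's spread among the counted steps, not the error of either level. Worked on this step, -49.1 kcal/mol less 4.5 kcal/mol makes -53.6 kcal/mol; at ωB97M-V/def2-TZVP the calculation gives -53.9 kcal/mol, a gap of 0.3 kcal/mol, inside the margin.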